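`n1ccc([cH:5][c:6]1[NH:4][C:7]([C@@H:1]1[C@H](C1)c1ccccc1)=[O:3])-c1n2c(SCC2)nc1-c1ccc(F)cc1`

On the board we start with a fluorophenyl ring bonded to an imidazole, and that imidazole is fused to a saturated ring holding sulfur. The neighbouring imidazole carbon carries a pyridine ring, and C6 of that pyridine, bonded to the ring nitrogen, bears N4. N4 holds H4 and the carbonyl carbon C7, while C7 holds O3 and C1 of a cyclopropane, and the adjacent cyclopropane carbon carries a phenyl ring.

`n1ccc([cH:5][c:6]1[NH:4][C:7]([C@@H:1]1[C@H](C1)c1ccccc1)=[O:3])-c1n2c(SCC2)nc1-c1ccc(F)cc1`

We put our finger on C7-N4, the moving part. What happens here is a rotation about the carbon-nitrogen bond in an N-aryl amide. We follow the two groups on N4 as they swing around that axis. The origin of coordinates and energies is OrbMol v2 (a neural network potential). Before we look at any of its output, we retell a forecast made on the same step.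

The forecaster saw the drawing, the type of step and a note on the start, and no number. The start was taken for the less favoured arrangement of a secondary amide, with H4 on the side of O3 and the pyridine ring pushed toward the cyclopropyl group. The end, with C6 on the oxygen side, looked clearly lower to the forecaster, since the crowding between ring and cyclopropane eased and the ring could lie flat with the amide. C5 and its hydrogen could then touch O3 weakly while the ring nitrogen stayed away from O3, which the forecaster judged to favour the end beyond what a plain phenyl offered. The barrier was read as the cost of breaking the overlap between the N4 lone pair and the carbonyl, a cost trimmed a little by the electron-poor pyridine competing for that lone pair and by cyclopropyl donation into the carbonyl. From the higher-lying start, the climb was taken to be shorter than the one from the stable form. At the saddle the forecaster pictured N4 pyramidalising and its lone pair leaving conjugation with C7, which stretched the axis toward a single-bond value.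

Now we trace the computed path, point by point. H4 and C6 trade places: H4 is on the side of O3 at the outset, C6 at the finish. At the outset the torsion O3-C7-N4-H4 is about 15°, at the top 85°, at the finish about 175°. The dihedral angle O3-C7-N4-C6 passes from about -175° through -54° at the top to about 5°. At the top both groups on N4 lean toward O3, one on each face of the carbonyl plane. We keep going down the list of geometric readings. C7-N4 is 1.38 Å at the outset, 1.44 Å at the top and 1.37 Å at the finish. The total of the bond angles around N4 reads about 345° at the top, against 359° at the outset and 359° at the finish. C7-O3 stands at 1.21 Å at the top, against 1.21 Å at the outset and 1.22 Å at the finish. At the top C7-C1 comes to 1.47 Å; it is 1.49 Å at the outset and 1.49 Å at the finish. A turn about N4-C6 comes with the motion: the twist about N4-C6 (zero when flat) reads about 35° at the top, against about 40° at the outset and about 15° at the finish.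

Then we turn to the energies. Barriers start from the starting minimum, as gas-phase electronic energy, except where stated. We read off a 16.8 kcal/mol barrier in electronic energy. One starting conformer underlies the barrier. The step ends 1.3 kcal/mol above its start in electronic energy; in free energy at 298 K, the end minus the start is 0.3 kcal/mol. OrbMol v2 approximates ωB97M-V with def2-TZVPD. The same path carries a barrier of 15.4 kcal/mol in free energy (298 K, one atmosphere, Grimme's treatment of low modes) and a return barrier of 15.5 kcal/mol in electronic energy. Just one of the two paths over the top was computed.

We set the forecast beside these numbers, one line at a time. The forecast of 12.0 kcal/mol for the barrier in electronic energy ended up 4.8 kcal/mol too low. The guess of -4.5 kcal/mol for the end minus the start in electronic energy came out 5.8 kcal/mol too low. The forecast of 1.44 Å for the axis at the saddle point met the computed value.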